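`O=[C:7]1[CH2:8][C@@:4](C2OCCO2)(C(F)(F)F)[O:2]1`

C4 carries a trifluoromethyl group and a dioxolanyl group, and it is bonded to the ring oxygen O2 and to the methylene carbon C8. C8 in turn is bonded to the carbonyl carbon C7. The reactant holds a four-membered ring with a carbonyl group in it. The step as drawn is `O=[C:7]1[CH2:8][C@@:4](C2OCCO2)(C(F)(F)F)[O:2]1>>O=[C:7]=[O:2].FC(F)(F)[C:4](C1OCCO1)=[CH2:8]`.

The step drawn here, read from left to right, is a loss of carbon dioxide from a beta-lactone ([2+2] cycloreversion to an alkene).

Which bonds change? C4-O2 breaks and C8-C7 breaks, while C8-C4 rises to a double bond and O2-C7 rises to a double bond.

What should the groups do to the climb? From the structures one would expect positive charge to build up at C4. The forecaster reasoned that the trifluoromethyl group would oppose that charge and raise the barrier. It judged that the dioxolanyl group would compensate for this only weakly. It thought the bare methylene would offer no stabilization to the new double bond.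

And the overall energy? The forecaster reasoned that opening the ring and forming carbon dioxide would outweigh the loss of the ester linkage and a carbon-carbon single bond. It expected the step to run downhill. The forecaster thought the trifluoromethyl group on the alkene would keep the exothermicity moderate.

How high does the saddle point stand? Energies are given in electronic energy at ωB97M-V/def2-TZVP//B3LYP-D3(BJ)/def2-SVP in the gas phase, unless something else is named, and a barrier is counted from the reactant at its lowest located minimum. The calculation finds a barrier of 47.7 kcal/mol in electronic energy above the reactant at its lowest located minimum at ωB97M-V/def2-TZVP//B3LYP-D3(BJ)/def2-SVP in the gas phase. The blind forecast of 42.0 kcal/mol for the barrier in electronic energy above the reactant at its lowest located minimum at ωB97M-V/def2-TZVP//B3LYP-D3(BJ)/def2-SVP in the gas phase came out 5.7 kcal/mol too low.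

What happens to that figure in other kinds of energy? With zero-point energy counted, the step has a barrier of 45.1 kcal/mol in electronic energy with zero-point energy above the reactant at its lowest located minimum at ωB97M-V/def2-TZVP//B3LYP-D3(BJ)/def2-SVP in the gas phase.

The enthalpy of activation is the heat taken up at constant pressure in going from the reactant to the saddle point. For this quantity the calculation reports a barrier of 45.5 kcal/mol in enthalpy above the reactant at its lowest located minimum at ωB97M-V/def2-TZVP//B3LYP-D3(BJ)/def2-SVP in the gas phase.

Free energy comes next, and the step shows a barrier of 44.9 kcal/mol in free energy (harmonic, 1 atm) above the reactant at its lowest located minimum at ωB97M-V/def2-TZVP//B3LYP-D3(BJ)/def2-SVP in the gas phase. The treatment of the low modes brings a barrier of 44.8 kcal/mol in free energy (low modes after Grimme, 1 atm) above the reactant at its lowest located minimum at ωB97M-V/def2-TZVP//B3LYP-D3(BJ)/def2-SVP in the gas phase.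

The standard state remains. Here the harmonic treatment yields a barrier of 44.9 kcal/mol in free energy (harmonic, 1 M) above the reactant at its lowest located minimum at ωB97M-V/def2-TZVP//B3LYP-D3(BJ)/def2-SVP in the gas phase, and the low-mode treatment yields a barrier of 44.8 kcal/mol in free energy (low modes after Grimme, 1 M) above the reactant at its lowest located minimum at ωB97M-V/def2-TZVP//B3LYP-D3(BJ)/def2-SVP in the gas phase.

From where is the climb counted? The minimum at the reactant end of the path is a starting point of its own, and from there the step has a barrier of 47.7 kcal/mol in electronic energy above the minimum at the reactant end of the path at ωB97M-V/def2-TZVP//B3LYP-D3(BJ)/def2-SVP in the gas phase.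

Where does the step lead?

The path shows a reaction energy of -13.6 kcal/mol in electronic energy between the minima at the two ends of the path at B3LYP-D3(BJ)/def2-SVP in the gas phase.

The step has a reaction energy of -11.5 kcal/mol in electronic energy between the minima at the two ends of the path at ωB97M-V/def2-TZVP//B3LYP-D3(BJ)/def2-SVP in the gas phase.

The products reach a reaction energy of -7.3 kcal/mol in electronic energy between the separate, relaxed molecules of the two sides at ωB97M-V/def2-TZVP//B3LYP-D3(BJ)/def2-SVP in the gas phase.

The blind forecast of -14.0 kcal/mol for the reaction energy in electronic energy between the separate, relaxed molecules of the two sides at ωB97M-V/def2-TZVP//B3LYP-D3(BJ)/def2-SVP in the gas phase came out 6.7 kcal/mol too low.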